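The question is what happens, bond by bond and in energy, along the path of `C=C[C:7]([CH:3]=[CH2:1])=[O:6].C/[CH:2]=[CH:4]\C>>C=C[C:7]1=[CH:3][CH2:1][C@@H:2](C)[C@@H:4](C)[O:6]1`.

On the ketone side, C7 carries the carbonyl oxygen O6 and two vinyl groups, and one of these vinyl groups is made up of C3 and its terminal methylene carbon C1. The other vinyl group on C7 stays as drawn. On the alkene side, C2 and C4 each bear one methyl group, and the two methyl groups stand cis across their double bond. C1-C2 forms and O6-C4 forms, closing a ring that also holds C3 and C7. C3-C7 rises to a double bond. C1-C3 drops to a single bond, C7-O6 drops to a single bond and C2-C4 drops to a single bond.

As drawn, from left to right, this step is a hetero-Diels-Alder reaction of a heterodiene with an alkene.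

From these structures one would expect the alkene to be a weak partner despite its methyl groups. The forecaster reasoned that the other vinyl group on C7 would not help, and that the step should be a demanding one. The forecaster argued that C1 would carry the largest coefficient in the accepting orbital, and that C1-C2 should therefore change before O6-C4. The forecaster judged that the transition state would be central because of the weak partner. The forecaster expected the two bonds to form in a single event with no intermediate, so that the path would run in one stage.

For the calculation, unless something else is named, an energy here is an electronic energy at B3LYP-D3(BJ)/def2-SVP in the gas phase and a barrier is counted from the complex of the two partners. Throughout, the bond orders are of Wiberg's kind, in the IAO basis and the charges are IAO charges.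

The two bonds to look at are C1-C2 and O6-C4. 3% of the way along the stretch of the path in which the bonds change, the electronic energy at B3LYP-D3(BJ)/def2-SVP in the gas phase lies 9.9 kcal/mol above the complex of the two partners; C1-C2 measures 2.59 Å (bond order 0.07), O6-C4 measures 2.57 Å (0.04).

Where does the transition state lie? 46% of the stretch of the path in which the bonds change lies before the transition state. The blind forecast that the transition state would be central does not hold: the two forming bonds have made 39% of their change in bond order at the transition state, on average: by that measure (under 40% early, over 60% late) it is early; where it lies on the way, in per cent of the stretch, is another measure.

How high is the barrier? The calculation gives a 26.6 kcal/mol barrier above the complex of the two partners, in electronic energy at ωB97M-V/def2-TZVP//B3LYP-D3(BJ)/def2-SVP in the gas phase. The path's own profile has a 21.5 kcal/mol barrier above the complex of the two partners, in electronic energy at B3LYP-D3(BJ)/def2-SVP in the gas phase. The blind forecast of 26.0 kcal/mol for the barrier in electronic energy above the complex of the two partners at B3LYP-D3(BJ)/def2-SVP in the gas phase came out 4.5 kcal/mol too high.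

Do C1-C2 and O6-C4 change together or one after the other? C1-C2 is half changed at 47% of the stretch of the path in which the bonds change, and O6-C4 is half changed at 60% of that stretch. At the transition state, C1-C2 is further along than O6-C4. The blind forecast that C1-C2 would change before O6-C4 along the path has the numbers leaning for it: they put C1-C2 ahead, though not by enough on every measure for a firm call.

On the course of the path as a whole, the forecast that the path would run in one stage holds: along the path the bonds change in one stage.

The next point again concerns C1-C2 and O6-C4. 100% of the way along the stretch of the path in which the bonds change, the electronic energy at B3LYP-D3(BJ)/def2-SVP in the gas phase lies 14.0 kcal/mol below the complex of the two partners; C1-C2 measures 1.56 Å (bond order 0.97), O6-C4 measures 1.58 Å (0.85). The point at 100% of that stretch is not the path's end: its energy stands 14.5 kcal/mol above the minimum at the product end of the path. The step has a -28.5 kcal/mol reaction energy between the minima at the two ends of the path, in electronic energy at B3LYP-D3(BJ)/def2-SVP in the gas phase.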